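`CC(=O)c1cccc([C:4]#[N+:6][S-:3])c1.Br[C:8]#[CH:1]`

Which bonds have to be made and broken among C4, N6, S3, C8 and C1 in `CC(=O)c1cccc([C:4]#[N+:6][S-:3])c1.Br[C:8]#[CH:1]>>CC(=O)c1cccc(-[c:4]2[n:6][s:3][cH:1][c:8]2Br)c1`?

As drawn, from left to right, this step is a 1,3-dipolar cycloaddition of a nitrile sulfide to an alkyne.

C4-C8 forms and S3-C1 forms: these are the two new bonds. No bond breaks outright. C4-N6 and C8-C1 are drawn as triple bonds on the left and stand as ring bonds on the right, where a Kekulé drawing has each as a double bond.

What are the two molecules that carry these atoms? The first partner is the nitrile sulfide. Its chain runs from a benzene ring through C4, triple-bonded to N6, to S3 at the end. N6 bears the formal positive charge and S3 the formal negative charge. An acetyl group stands on the benzene ring, meta to C4, and none of its bonds is among those that change. The second partner is bromoacetylene, a two-carbon alkyne in which C8 bears the bromine and C1 the hydrogen.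

Which end meets which? The carbon C4 of the nitrile sulfide joins C8, the carbon with the bromine, and the sulfur S3 joins C1, the carbon with the hydrogen. The opposite pairing, C4 to C1 and S3 to C8, is not the one drawn.

What is new in the product? A five-membered ring of C4, N6, S3, C1 and C8, an isothiazole, in which sulfur and nitrogen are bonded to each other. C4 now bears the acetyl-substituted benzene ring, C8 the bromine and C1 the hydrogen, and the formal charges on N6 and S3 are gone.

Counted from the separated molecules; in this class two molecules meet at the saddle point; all at B3LYP-D3(BJ)/def2-SVP in the gas phase, the geometries and harmonic frequencies too. Added here is the change in zero-point energy, the energy that a molecule's vibrations keep even at absolute zero. The barrier goes from 6.9 kcal/mol in electronic energy to 7.3 kcal/mol with zero-point energy: by +0.4 kcal/mol. 337 reactions of the class are counted: their median correction is +0.5 kcal/mol, and four of five run from +0.3 kcal/mol to +0.8 kcal/mol. A margin of 0.3 kcal/mol around the electronic barrier plus 0.5 kcal/mol took in at least four in five of these reactions: keep it for a further reaction. 6.9 kcal/mol plus 0.5 kcal/mol makes 7.4 kcal/mol; computed: 7.3 kcal/mol; the gap, 0.1 kcal/mol, lies inside the margin.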